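Groups at the reacting atoms, as drawn in `C=C[C:3]#[N+:4][O-:1].COC(=O)[C:2](SC)=[CH2:8]>>C=C[C:3]1=[N:4][O:1][C@@:2](SC)(C(=O)OC)[CH2:8]1`: C3 carries a vinyl group and sits in a triple bond to N4, and N4 carries O1, with a positive formal charge on N4 and a negative one on O1. On the other partner, C2 carries two groups, a methylthio group through sulfur and a methyl ester through its carbonyl carbon, and it is double-bonded to C8, a methylene end.

The step drawn here, read from left to right, is a 1,3-dipolar cycloaddition of a nitrile oxide to an alkene.

The nitrile oxide, `C=C[C:3]#[N+:4][O-:1]`, supplies the chain C3, N4, O1; the alkene, `[CH2:8]=[C:2](SC)C(=O)OC`, supplies C2 and C8. Two bonds form: C3-C8 joins the vinyl-bearing carbon to the methylene end, and O1-C2 joins the oxygen to the carbon with the sulfur and ester groups. C8-C2 drops to a single bond. C3-N4 is triple as drawn on the left and double as drawn on the right. The formal charges on N4 and O1 are gone on the right. At the saddle point the reacting atoms C3, N4, O1, C2 and C8 form a ring of five atoms, and the ester carbonyl group there is s-trans to the reacting C8-C2 double bond.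

New in the product, `C=C[C:3]1=[N:4][O:1][C@@:2](SC)(C(=O)OC)[CH2:8]1`, is a five-membered ring closed by the two new bonds. C3 keeps its vinyl group and now bears C8 as well. C2 is a ring carbon with four different neighbours, O1, C8, the methylthio sulfur and the ester carbon, and it is drawn as one configuration. The vinyl double bond and the ester group stand unchanged as drawn.

Geometries from B3LYP-D3(BJ)/def2-SVP; on them electronic energies in the gas phase, barriers from the complex of the two partners. The two molecules first bind to a complex that lies 8.2 kcal/mol below them at B3LYP-D3(BJ)/def2-SVP; from the separated molecules the saddle point stands at 1.5 kcal/mol: the barriers here count from the complex, where the climb starts. Keep basis-set superposition in mind: with a double-zeta basis, partners that sit close use each other's basis functions, so the complex and the saddle point both come out a few kcal/mol too low relative to the separated molecules. This step's barrier reads 9.7 kcal/mol at B3LYP-D3(BJ)/def2-SVP and 13.8 kcal/mol at ωB97M-V/def2-TZVP, a move by +4.1 kcal/mol. The class's own record, 1,474 steps computed alike: a median move of +2.7 kcal/mol, eight of ten from +1.7 kcal/mol to +3.5 kcal/mol: this step lies over the upper end of that span. What to allow for on a next step of this class computed alike: 1.0 kcal/mol around the barrier at B3LYP-D3(BJ)/def2-SVP with the class's median added, as in eight of ten or more of these steps. This step's own sum, 12.4 kcal/mol, misses its barrier at ωB97M-V/def2-TZVP by 1.4 kcal/mol: more than the allowance; taken as it is, the barrier at B3LYP-D3(BJ)/def2-SVP misses that at ωB97M-V/def2-TZVP by 4.1 kcal/mol; this step is one of the 1,474 steps counted.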